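Start with what sits around the reacting atoms, as you would at the bench with a drawing. The alkene `C[C:4](C)=[CH:1]CC#N` has two methyl groups on C4, while C1 has one hydrogen and a cyanomethyl chain that ends in the cyano group. The other partner, `[CH:5]#[N+:9][NH-:2]`, is a bare three-atom chain of C5, N9 and N2, with one hydrogen on C5 and one on N2, and it has no substituents to speak of.

The whole step as drawn is `[CH:5]#[N+:9][NH-:2].C[C:4](C)=[CH:1]CC#N>>C[C:4]1(C)[NH:2][N:9]=[CH:5][C@@H:1]1CC#N`.

The step drawn here, read from left to right, is a 1,3-dipolar cycloaddition of a nitrile imine to an alkene.

C5-C1 and N2-C4 form, C1-C4 drops to a single bond, C5-N9 drops from a triple to a double bond, and a five-membered ring closes. The product keeps the two methyl groups on C4 and the cyanomethyl chain on C1.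

What should that cost? The forecaster reasoned that the nitrile imine was a very reactive partner with a small gap between its frontier orbitals. It expected the substituents on C4 and C1 to put the barrier somewhat above that of an unsubstituted alkene. The forecaster reasoned that trading two pi bonds for two sigma bonds should be strongly favourable. It expected the methyl groups to trim that release slightly.

Now for the numbers, with one convention settled first: unless the sentence names something else, read every energy as electronic energy at ωB97M-V/def2-TZVP on geometries from B3LYP-D3(BJ)/def2-SVP in the gas phase and every barrier as measured from the separated molecules. The calculation places the saddle point at a barrier of 8.5 kcal/mol in electronic energy above the separated molecules at ωB97M-V/def2-TZVP//B3LYP-D3(BJ)/def2-SVP in the gas phase. As for the climb itself, the blind forecast of 13.0 kcal/mol for the barrier in electronic energy above the separated molecules at ωB97M-V/def2-TZVP//B3LYP-D3(BJ)/def2-SVP in the gas phase was 4.5 kcal/mol too high.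

That figure is only the first of several for the same saddle point. Next comes a barrier of 9.8 kcal/mol in electronic energy with zero-point energy above the separated molecules at ωB97M-V/def2-TZVP//B3LYP-D3(BJ)/def2-SVP in the gas phase. The enthalpy of activation is the heat taken up in going from the starting molecules to the saddle point, with zero-point and thermal energy included. For that quantity the calculation has a barrier of 9.1 kcal/mol in enthalpy above the separated molecules at ωB97M-V/def2-TZVP//B3LYP-D3(BJ)/def2-SVP in the gas phase. Free energy brings a barrier of 22.4 kcal/mol in free energy (harmonic, 1 atm) above the separated molecules at ωB97M-V/def2-TZVP//B3LYP-D3(BJ)/def2-SVP in the gas phase. A different treatment of the low modes brings a barrier of 22.2 kcal/mol in free energy (low modes after Grimme, 1 atm) above the separated molecules at ωB97M-V/def2-TZVP//B3LYP-D3(BJ)/def2-SVP in the gas phase. With the standard state changed, the two entries stand at a barrier of 20.5 kcal/mol in free energy (harmonic, 1 M) above the separated molecules at ωB97M-V/def2-TZVP//B3LYP-D3(BJ)/def2-SVP in the gas phase and a barrier of 20.3 kcal/mol in free energy (low modes after Grimme, 1 M) above the separated molecules at ωB97M-V/def2-TZVP//B3LYP-D3(BJ)/def2-SVP in the gas phase.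

All of these count from the separated molecules. The two partners can also sit side by side as a complex, and the count can start there. From that complex the climb is a barrier of 16.2 kcal/mol in electronic energy above the complex of the two partners at ωB97M-V/def2-TZVP//B3LYP-D3(BJ)/def2-SVP in the gas phase. The free-energy count from the same place shows a barrier of 18.5 kcal/mol in free energy (harmonic, 1 M) above the complex of the two partners at ωB97M-V/def2-TZVP//B3LYP-D3(BJ)/def2-SVP in the gas phase. Counted from the complex of the two partners the barrier in electronic energy at B3LYP-D3(BJ)/def2-SVP in the gas phase is 9.8 kcal/mol higher than counted from the separated molecules. One caution: in a basis of this size each partner borrows the other's basis functions once the two are close, which lowers the complex and the transition state by a few kcal/mol against the separated molecules (basis-set superposition).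

Last comes where the step leads. The path shows a -59.7 kcal/mol reaction energy in electronic energy between the minima at the two ends of the path at ωB97M-V/def2-TZVP//B3LYP-D3(BJ)/def2-SVP in the gas phase. The geometry method has a -52.1 kcal/mol reaction energy in electronic energy between the minima at the two ends of the path at B3LYP-D3(BJ)/def2-SVP in the gas phase. The two sides show a -68.9 kcal/mol reaction energy in electronic energy between the separate, relaxed molecules of the two sides at ωB97M-V/def2-TZVP//B3LYP-D3(BJ)/def2-SVP in the gas phase. The blind forecast of -48.0 kcal/mol for the reaction energy in electronic energy between the separate, relaxed molecules of the two sides at ωB97M-V/def2-TZVP//B3LYP-D3(BJ)/def2-SVP in the gas phase was 20.9 kcal/mol too high.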